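`C[n:3]1[n:6][n:7][c:1](-c2c(F)c(F)c(F)c(F)c2F)[n:4]1`

How far along its path does the saddle point of this step lie, and where does that place the step among the others of its class?

Read off the drawing, the reacting atoms carry two groups: a methyl group sits on N3 and a pentafluorophenyl group sits on C1. N4 stands next to both of these atoms and bears no group, and N6 and N7 bear none either. The pentafluorophenyl group is a benzene ring with fluorine on each of its five free carbons, so two fluorines stand on the carbons next to the one bonded to C1. The whole change is written `C[n:3]1[n:6][n:7][c:1](-c2c(F)c(F)c(F)c(F)c2F)[n:4]1>>C[N-:3][N+:4]#[C:1]c1c(F)c(F)c(F)c(F)c1F.[N:6]#[N:7]`. The step drawn here, read from left to right, is a loss of dinitrogen from a 2,5-disubstituted tetrazole to a nitrile imine.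

The core of the reactant `C[n:3]1[n:6][n:7][c:1](-c2c(F)c(F)c(F)c(F)c2F)[n:4]1` is a five-membered ring of four nitrogens and one carbon. Going round it, N3 is bonded to N6, N6 to N7, N7 to C1, C1 to N4, and N4 back to N3. C1 is the only carbon of this ring, and N3 is the only ring nitrogen that bears a group.

The products are two molecules. One is dinitrogen `[N:6]#[N:7]`, made of N6 and N7. The other is the nitrile imine `C[N-:3][N+:4]#[C:1]c1c(F)c(F)c(F)c(F)c1F`, an open chain running from the methyl group through N3 and N4 to C1 and on to the pentafluorophenyl group.

Two bonds break: C1-N7 and N3-N6. No new bond forms, since every pair of atoms joined in the products is already joined in the reactant. Cutting the two bonds takes N6 and N7 out of the ring as one unit, and the chain of N3, N4 and C1 remains. In the products, N6-N7 is drawn as a triple bond, C1-N4 is drawn as a triple bond and N4-N3 is drawn as a single bond. N3 carries a formal negative charge in the nitrile imine and N4 a formal positive one, whereas the reactant as drawn has no formal charges. C1 keeps its pentafluorophenyl group and N3 keeps its methyl group. The two bonds to measure along the path are C1-N7 and N3-N6.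

Counted from the minimum at the reactant end of the path, the energies are electronic, at B3LYP-D3(BJ)/def2-SVP in the gas phase; how far a bond has come is measured by the share made of its change in Wiberg bond order from end to end of the path. 42.2 kcal/mol is the barrier, +21.1 kcal/mol the reaction energy. The saddle point has C1-N7 at 1.80 Å (bond order 0.53) and N3-N6 at 2.15 Å (bond order 0.33). 68%: so far, on the mean, the two breaking bonds have come at the saddle point; over 256 steps of the class, computed alike, the median is 68%, and the middle eight tenths run from 67% to 70%: this step lies at that median. Cut in two at their median reaction energy, +19.1 kcal/mol, these steps stand so: the less uphill half has its saddle points at a median of 68%, the other half at 68%: within a point of each other: in this class the two halves do not part; this step is of the more uphill half. Three classes, computed alike and ordered by their median reaction energies, each with that median and, behind it, the median of how far the bonds have come at its saddle points: a diimide reduction of an alkyne, 70 steps: -89.3 kcal/mol, 15%; a [2,3]-sigmatropic rearrangement of an allylic sulfoxide or selenoxide (the Mislow-Evans type), 96 steps: -10.2 kcal/mol, 45%; this step's class, 256 steps: +19.1 kcal/mol, 68%. Within 2 points of the median of this step's class: there lie eight of ten or more of its steps, and so much a next step of the class has to allow for. At the more reliable ωB97M-V/def2-TZVP the median reaction energy for the [2,3]-sigmatropic rearrangement of an allylic sulfoxide or selenoxide would be about -1 kcal/mol in place of -10.2 kcal/mol. In solution an allylic sulfoxide is as a rule more stable than its sulfenate, so that rearrangement usually runs slightly uphill.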